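The forecaster thought first of two new carbon-carbon bonds made in a single transition state. That much can be checked against the drawing before any number is asked for. To name the molecules: partner A is `Br[c:2]1[cH:7][cH:5][cH:1]o1`, which bears C1, C2, C5 and C7, and partner B is `[CH2:6]=[C:3](Br)C(=O)OC`, which bears C3 and C6. Partner A is a five-membered ring holding one oxygen, with bromine on C2 and hydrogen on C1. In partner B the carbon C3 carries both a bromine and the ester group, and C6 is a plain methylene end. C2-C6 forms and C1-C3 forms, and the product `COC(=O)[C@@]1(Br)C[C@]2(Br)C=C[C@H]1O2` is a bicycle bridged by the oxygen. The reacting atoms form a ring of six atoms at the transition state, in the exo arrangement, with the ester carbonyl group s-cis to the C3-C6 double bond.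

What did the forecaster make of the two ends? The forecaster reasoned that the ester group draws electron density out of the alkene and leaves the methylene end as its most electrophilic site. It reasoned that C3 is on the way to a quaternary centre, so that its bond to C1 should trail. The bond at the methylene end was expected to be considerably more advanced at the transition state. On the height of the climb, the forecaster argued that the five-membered ring gives up its cyclic stabilisation unwillingly. It thought that a single ester group activates the alkene only mildly, and that bromine would add some inductive pull. The barrier it guessed rested on those two thoughts. On the position of the transition state, the forecaster judged that both new bonds would still be long and that the ring would be only partly distorted, so it expected an early one.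

What has to be known to test the geometry? The distance between C2 and C6 at the saddle point comes up for inspection, and the optimised structure has C2-C6 at 1.92 Å at the transition state. The forecast of 2.12 Å for C2-C6 was 0.20 Å too long. The other distance is the one at the carbon bearing bromine and ester, where the same structure shows C1-C3 at 2.46 Å. For that bond, the forecast of 2.55 Å for C1-C3 was 0.09 Å too long, which counts as a hit.

Distances alone do not say how much bonding has been made, and that calls for a definition: by bond order is meant the Wiberg bond order in the IAO basis, by charge the IAO charge, at B3LYP-D3(BJ)/def2-SVP. With that settled, the bond order of C2-C6 at the transition state, 0.54, is larger than that of C1-C3, 0.26. How much of each bond's whole change is that? In the calculation, C2-C6 stands at 57% of its change in bond order at the transition state, and C1-C3 stands at 27% of its change in bond order. For the pair as a whole, the two forming bonds have made 42% of their change in bond order on average. The analysis also assigns a synchronicity of 0.65 at the transition state. On where the saddle point lies along the path, the blind forecast that the transition state would be early does not hold: this is a central transition state.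

There remains the question of how high the climb is, and an energy means nothing until its convention is fixed. The convention is this: what follows is enthalpy at ωB97M-V/def2-TZVP on geometries from B3LYP-D3(BJ)/def2-SVP in the gas phase wherever nothing else is named, with each barrier counted from the separated molecules. Where does the path end? The product side comes out with a -15.9 kcal/mol reaction energy in enthalpy between the separate, relaxed molecules of the two sides at ωB97M-V/def2-TZVP//B3LYP-D3(BJ)/def2-SVP in the gas phase. The saddle point itself stands for an 18.9 kcal/mol barrier in enthalpy above the separated molecules at ωB97M-V/def2-TZVP//B3LYP-D3(BJ)/def2-SVP in the gas phase. Against that number, the blind forecast of 21.5 kcal/mol for the barrier in enthalpy above the separated molecules at ωB97M-V/def2-TZVP//B3LYP-D3(BJ)/def2-SVP in the gas phase was 2.6 kcal/mol too high.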